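Let us put the step on the board: `[c:9]1cc(cc(c1OC[CH:7]=[CH2:5])/C=N/Nc1nc(cc(-c2ccc(cc2)C)n1)-c1ccccc1)[N+]([O-])=O>>c1ccccc1-c1cc(-c2ccc(cc2)C)nc(n1)N/N=C/c1c2[c:9](cc([N+](=O)[O-])c1)[CH2:5][CH:7]CO2`. We read the left side carefully. C9 is a ring carbon that carries the radical and no hydrogen. One ring neighbour of C9 bears an oxygen, and that oxygen holds the allyl group: a methylene, then C7, then the terminal C5, with C5 and C7 joined by a double bond. The other ring neighbour of C9 is a plain ring carbon with a hydrogen. Further round the same ring we see a nitro group, and next to the oxygen-bearing carbon sits a side chain with a carbon-nitrogen double bond, which runs out to a pyrimidine ring.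

Now the bonds. On the right, C5-C9 forms and C5-C7 becomes single. In the product, C7 carries the radical. The change drawn is a closure of a six-membered ring by an aryl radical onto an allyl group.

How close do C5 and C9 come at the saddle point? How far has the double bond stretched there? We take that bond as our yardstick, with C5-C7 measuring 1.32 Å in the path's first minimum. The saddle point then shows a C5-C9 distance of 2.31 Å at the transition state, and C5-C7 at 1.35 Å in the transition structure. The closed ring has C5-C9 at 1.51 Å at the end of the path and C5-C7 at 1.48 Å at the path's end.

How high is the climb, and where does the step finish? For energies, numbers mean gas-phase electronic energy, measured from the starting minimum. Both energies and geometries come from a neural network potential named OrbMol v2. For the climb we get a barrier that comes to 5.9 kcal/mol. The balance of the step is a reaction energy of -38.4 kcal/mol between the minima at either end. The path was traced from one starting conformer. The potential was built to copy ωB97M-V/def2-TZVPD.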